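A: Start with the ring in `O=[C:9]1[CH2:5][CH:1]=[C:7](c2ncco2)[CH2:3][O:4]1`: a cyclic ester with six ring atoms, C9, C5, C1, C7, C3 and O4.

B: What sits on those atoms?

A: C9 carries the carbonyl oxygen and is bonded to O4, which makes up the ester group. C5 and C3 are methylene carbons, and C1 bears one hydrogen. C7 bears a five-membered ring with one oxygen and one nitrogen, attached through the carbon between those two atoms. The one double bond inside the six-membered ring is C1-C7.

B: And how do the methylene carbons link all this up?

A: C3 joins C7 to the ester oxygen O4, and C5 joins C1 to the carbonyl carbon C9.

B: Where does it go?

A: The reaction as drawn is `O=[C:9]1[CH2:5][CH:1]=[C:7](c2ncco2)[CH2:3][O:4]1>>O=[C:9]=[O:4].c1coc([C:7]([CH:1]=[CH2:5])=[CH2:3])n1`.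

B: Which ring bonds have to go?

A: C5-C9 breaks and C3-O4 breaks. C9 and O4 are neighbours in the ring, so they leave as one molecule, `O=C=O`, along with the carbonyl oxygen, which carries no label.

B: What is left behind?

A: Four carbons in a chain, C3, C7, C1 and C5, which make up the diene `[CH2:5]=[CH:1][C:7](=[CH2:3])c1ncco1`. C3 and C5 are its two methylene ends, and C7 is an inner carbon that still bears the five-membered ring. No hydrogen changes its carbon, and the five-membered ring is drawn alike on both sides.

B: So the double bond between C1 and C7 gives way to two new double bonds at the ends of the chain?

A: Yes, as drawn, and the diene has C1-C7 as its central single bond.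

B: How high is the barrier for this step?

A: Each number in a solvent rests on single points at the gas-phase geometries, in electronic energy at B3LYP-D3(BJ)/def2-SVP, and is set against the gas phase; the barrier is counted from the minimum at the reactant end of the path; up to 0.5 kcal/mol counts as about the same. The calculation finds a barrier of 40.7 kcal/mol in the gas phase.

B: The conductor-like model lowers the barrier by 1.0 kcal/mol in acetonitrile and lowers it by 0.5 kcal/mol in toluene: the second counts as about the same as in the gas phase.

A: SMD lowers the barrier by 0.5 kcal/mol in acetonitrile and leaves it unchanged to the tenth of a kcal/mol in toluene: both count as about the same as in the gas phase.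

B: Which of the two continuum models is used, the conductor-like one or SMD, moves the barrier by no more than 0.5 kcal/mol for either solvent.

A: By charge is meant the IAO charge.

B: The labelled atoms are the six ring atoms of `O=[C:9]1[CH2:5][CH:1]=[C:7](c2ncco2)[CH2:3][O:4]1`, and at them C5-C9 breaks, C3-O4 breaks, C5-C1 rises to a double bond, C7-C3 rises to a double bond, O4-C9 rises to a double bond and C1-C7 drops to a single bond.

A: At the transition state the labelled atoms bear about as much charge, signs aside, as at the reactant end of the path. In every 100 steps computed alike whose labelled atoms bear about as much charge, signs aside, at the transition state, acetonitrile in the conductor-like model lowers the barrier in 51, raises it in 16 and leaves it about the same in 33: this step belongs to the 51 with the lower barrier; in SMD acetonitrile leaves this step's barrier about the same.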